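The bonds that have to be made or shifted in `C/[CH:4]=[CH:9]\[CH:2]=[C:3](/N)O>>C[CH:4]1[CH:9]=[CH:2][C:3]1(N)O` are C3-C4, C3-C2, C2-C9 and C9-C4. The steps of one class all share one pattern of changing bonds between the same elements; in this step a carbon-carbon bond forms, a carbon-carbon single bond becomes a double bond and two carbon-carbon double bonds become single bonds; the members are steps that start from one molecule, taken from a public data set and computed anew. In the steps of one class the same bonds change and the same ones share an atom; the members have at most 10 non-hydrogen atoms. The starting material is an open chain of four carbons in a row, C4, C9, C2 and C3, with a methyl group on C4. Two double bonds sit in that chain, C4-C9 and C2-C3, joined through the single bond C2-C9, so the molecule is a conjugated diene. C3 carries an amino group and a hydroxyl group and has no hydrogen. C4, C9 and C2 each carry one hydrogen. To reach the product, the two ends of the diene have to be joined: the C3-C4 bond forms. C3-C2 drops to a single bond, C9-C4 drops to a single bond, and C2-C9 rises to a double bond. At the saddle point the reacting atoms C2, C3, C4 and C9 form a ring of four atoms. The product is a cyclobutene: C3, now a saturated ring carbon, bears the amino and hydroxyl groups on the one atom, and its new neighbour C4 bears the methyl group and one hydrogen. The geometries come from B3LYP-D3(BJ)/def2-SVP; the barriers, electronic energies in the gas phase, count from the minimum at the reactant end of the path. This step's barrier is 51.0 kcal/mol at M06-2X/def2-TZVP and 49.0 kcal/mol at ωB97M-V/def2-TZVP: it moves by -2.0 kcal/mol. Among the 388 steps of its class computed alike the median move is -1.5 kcal/mol; between -1.9 kcal/mol and -1.1 kcal/mol lie eight of ten: this step lies under the lower end of that span. Add the class's median to a barrier at M06-2X/def2-TZVP: in eight of ten or more of these steps the sum lay within 0.4 kcal/mol of the barrier at ωB97M-V/def2-TZVP; on a next step of the class allow for as much. On this step itself the barrier at M06-2X/def2-TZVP lies 2.0 kcal/mol from the one at ωB97M-V/def2-TZVP; the median added brings it to 49.5 kcal/mol, 0.5 kcal/mol away: outside the allowance. This step is itself among the 388 steps counted.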